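`C[N+:4](C)(C)[N-:3][C:1](=[O:9])[CH2:7]C#N`

What does the barrier of this rearrangement do when the group on C1 is cyanomethyl in place of propyl?

Let us start with the drawings, one for each member. The cyanomethyl member reacts as `C[N+:4](C)(C)[N-:3][C:1](=[O:9])[CH2:7]C#N>>C[N:4](C)C.N#C[CH2:7][N:3]=[C:1]=[O:9]`, and the propyl member reacts as `CC[CH2:7][C:1](=[O:9])[N-:3][N+:4](C)(C)C>>CC[CH2:7][N:3]=[C:1]=[O:9].C[N:4](C)C`. In both, C1 is a carbonyl carbon bonded to O9, to C7 and to the negatively charged N3. N3 is bonded to N4, the positively charged nitrogen with its three methyl groups. C7-N3 forms, while C7-C1 and N3-N4 break, and the products are trimethylamine and an isocyanate.

Now find the change. C7 is the atom through which the varied group is attached to C1, and it is also an atom that gains one bond and loses another. The propyl member has an ethyl group on C7, and the cyanomethyl member has a cyano group there.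

Here is what a forecaster made of the structures alone. The forecaster pictured C7 bridging C1 and N3 with a share of positive charge. The forecaster reasoned that the ethyl group would stabilise this charge and ease the shift. It reasoned that the cyano group would pull density away from C7 at that moment. It assumed that the cyano group would also stabilise the reactant anion and add to the barrier. The forecaster concluded that the propyl member would have the lower barrier, and it guessed a size for the gap.

Barriers are counted from the reactant at its lowest located minimum; unless something else is named they are given in electronic energy, in the gas phase, at ωB97M-V/def2-TZVP//B3LYP-D3(BJ)/def2-SVP. The blind forecast that the propyl member would have the lower barrier holds: the barrier in electronic energy above the reactant at its lowest located minimum at ωB97M-V/def2-TZVP//B3LYP-D3(BJ)/def2-SVP in the gas phase for the cyanomethyl member, 42.2 kcal/mol, is higher than that for the propyl member, 37.1 kcal/mol. On the size of the difference, the blind forecast of 4.0 kcal/mol for the gap by which the propyl member would lie below the other, both barriers taken in electronic energy above the reactant at its lowest located minimum at ωB97M-V/def2-TZVP//B3LYP-D3(BJ)/def2-SVP in the gas phase, came out 1.1 kcal/mol too small, which counts as a hit. The barrier in electronic energy above the reactant at its lowest located minimum at ωB97M-V/def2-TZVP//B3LYP-D3(BJ)/def2-SVP in the gas phase of the propyl member lies 5.1 kcal/mol below that of the cyanomethyl member.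

Let us go to the transition states, bond by bond, beginning with the bond that C7 leaves. C7-C1 at the transition state of the propyl member, 1.78 Å, is shorter than that bond at the transition state of the cyanomethyl member, 1.90 Å. Before we go on, by bond order is meant the Wiberg bond order in the IAO basis, at B3LYP-D3(BJ)/def2-SVP. On that measure, the share of its change in bond order that C7-C1 has made at the transition state of the cyanomethyl member, 57%, is larger than that at the transition state of the propyl member, 48%.

The other breaking bond is N3-N4. Its lengths are these: N3-N4 at the transition state of the cyanomethyl member, 2.16 Å, is shorter than that bond at the transition state of the propyl member, 2.23 Å. Its progress in each member comes next: N3-N4 has covered 71% of the way to its product bond order at the transition state of the cyanomethyl member, and N3-N4 has covered 76% of the way to its product bond order at the transition state of the propyl member.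

As for the forming bond, the two members are about the same in the C7-N3 distance and the share of its change in bond order that C7-N3 has made, all at the transition state. Within each member, we can now rank the bonds. N3-N4 is further along than C7-N3 at the transition state of the cyanomethyl member, and at the transition state of the propyl member, N3-N4 is further along than C7-N3. In addition, at the transition state of the propyl member, C7-C1 is less advanced than N3-N4. Along the path as a whole, the transition state is central in both members.

Then look at where the step ends: the reaction energy in electronic energy between the separate, relaxed molecules of the two sides at ωB97M-V/def2-TZVP//B3LYP-D3(BJ)/def2-SVP in the gas phase for the cyanomethyl member, -7.3 kcal/mol, is higher than that for the propyl member, -15.0 kcal/mol.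

Does the C7-C1 distance at the transition state go along with the barrier?

In this pair the lower barrier in electronic energy above the reactant at its lowest located minimum at ωB97M-V/def2-TZVP//B3LYP-D3(BJ)/def2-SVP in the gas phase goes with the shorter C7-C1 distance at the transition state.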